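On seeing `C([N:4]1[C@@H](c2ccc(cc2)OCc2ccccc2F)CC[C@H]1C(NC)=O)CC[CH2:1][Br:6]>>O=C([C@H]1[N+:4]2([C@H](CC1)c1ccc(OCc3c(F)cccc3)cc1)[CH2:1]CCC2)NC.[Br-:6]`, the forecaster reasoned that charge should separate, with a cation and an anion appearing from one neutral molecule. The step is a ring closure in which an amine expels bromide from its own chain. The reactant holds one five-membered ring with a single nitrogen. That ring carries a methylamide group on one carbon next to the nitrogen and an aryl group on the other, and the aryl group bears a fluorobenzyl ether. A chain of four carbons runs from the ring nitrogen and ends in bromine. N4 is the ring nitrogen, and C1 is the chain carbon that carries Br6. N4-C1 forms and C1-Br6 breaks. The product holds two five-membered rings sharing one nitrogen, which bears a positive charge, beside a bromide anion.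

The forecaster reasoned that only the attraction within the developing ion pair and the polarisable molecule itself would stabilise that charge. It thought this should make for a demanding step. The forecaster reasoned that the tether should lower the barrier relative to a bimolecular displacement. It judged five-membered closure to be the most favourable tether length. The forecaster thought the tertiary amine electron-rich and bromide a good leaving group. It reasoned that substituents on both carbons beside N4 should work against the attack. The forecaster concluded with a single figure for the free-energy barrier. The forecaster argued that bromide would have to stretch well away before the ion pair gained any stabilisation, so C1-Br6 should be considerably elongated. It expected N4-C1 to be fairly advanced at the transition state but clearly longer than a finished ammonium bond.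

A neural network potential named OrbMol v2 supplied geometries and energies. Barriers count from the minimum at the start of the path, in gas-phase free energy (Grimme's treatment of low modes, 298 K, 1 atm), unless said otherwise. The computation shows a barrier of 30.1 kcal/mol. The blind forecast of 23.0 kcal/mol for the barrier came out 7.1 kcal/mol too low. The step as drawn carries a -4.5 kcal/mol reaction energy, between the path's two minima, where the products lie together as an ion pair. The path was followed from one initial conformer.

How far have the two bonds changed at the transition state? GFN2-xTB yielded the bond orders, of Wiberg's kind. The saddle point has N4-C1 with a bond order of 0.36 at the transition state and C1-Br6 with a bond order of 0.51.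

The lengths come next, beginning with the bond that breaks. In the reactant the computed structure shows C1-Br6 at 1.96 Å in the path's first minimum. The transition state shows C1-Br6 measuring 2.53 Å in the transition state. The forecast of 2.60 Å for C1-Br6 ended up 0.07 Å too long. The other changing bond is N4-C1. The product has N4-C1 at 1.51 Å in the path's last minimum. The computed transition state has N4-C1 of length 2.00 Å at the saddle point. The guess of 2.08 Å for N4-C1 ended up 0.08 Å too long. The potential was trained to match ωB97M-V with def2-TZVPD.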